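`C[CH2:6][OH:7].C[C@@H](Br)[CH:2]=[O:4]`

Start with the groups. In the alcohol, C6 carries a methyl group, the hydroxyl oxygen O7 and H6, and H7 is on O7. In the aldehyde, C2 is the carbonyl carbon, doubly bonded to O4, and the carbon next to C2 carries a bromine and a methyl group. As drawn: `C[CH2:6][OH:7].C[C@@H](Br)[CH:2]=[O:4]>>C[CH:6]=[O:7].C[C@@H](Br)[CH2:2][OH:4]`. So H6-C6 breaks and H6-C2 forms. O7-H7 breaks and H7-O4 forms. On the drawing, C6-O7 rises to a double bond and C2-O4 drops to a single bond.

The step drawn here, read from left to right, is an uncatalysed transfer of two hydrogens from an alcohol to a carbonyl group.

From the structures one would expect a single cyclic event that moves H6 as a hydride to C2 and H7 as a proton to O4. The forecaster reasoned that weak contacts alone would have to organise this arrangement, with no metal or acid to polarise the carbonyl group. The forecaster thought that breaking two bonds and forming two at once would be costly and would separate charge. The bromine should make C2 readier to accept the hydride, and the methyl group on C6 should ease its departure. The forecaster judged that these two effects would lower the barrier, though not dramatically. The forecaster reasoned that an aldehyde and a primary alcohol on each side would leave the exchange close to balanced. It expected the bromine to destabilise the aldehyde, and it thought this cost would be relieved once C2 became a saturated alcohol carbon. The forecaster concluded that the step would run downhill.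

Now to the height of the saddle point. Unless something else is named, barriers are counted from the separated molecules and given in electronic energy, in the gas phase, at ωB97M-V/def2-TZVP//B3LYP-D3(BJ)/def2-SVP. The calculation finds a barrier of 25.6 kcal/mol at ωB97M-V/def2-TZVP//B3LYP-D3(BJ)/def2-SVP in the gas phase, in electronic energy, above the separated molecules. The blind forecast of 38.0 kcal/mol for the barrier in electronic energy above the separated molecules at ωB97M-V/def2-TZVP//B3LYP-D3(BJ)/def2-SVP in the gas phase turned out 12.4 kcal/mol too high.

Now through the kinds of energy, one at a time. Next in line is a barrier of 23.0 kcal/mol at ωB97M-V/def2-TZVP//B3LYP-D3(BJ)/def2-SVP in the gas phase, in electronic energy with zero-point energy, above the separated molecules. After that comes a barrier of 22.1 kcal/mol at ωB97M-V/def2-TZVP//B3LYP-D3(BJ)/def2-SVP in the gas phase, in enthalpy, above the separated molecules.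

The free energy of activation is the free-energy difference between the saddle point and the separated molecules at a chosen temperature and standard state, the quantity that enters the rate in transition-state theory.

The first such figure here is a barrier of 35.1 kcal/mol at ωB97M-V/def2-TZVP//B3LYP-D3(BJ)/def2-SVP in the gas phase, in free energy (harmonic, 1 atm), above the separated molecules. Treating the low modes differently leads to a barrier of 35.8 kcal/mol at ωB97M-V/def2-TZVP//B3LYP-D3(BJ)/def2-SVP in the gas phase, in free energy (low modes after Grimme, 1 atm), above the separated molecules. A change of standard state brings a barrier of 33.2 kcal/mol at ωB97M-V/def2-TZVP//B3LYP-D3(BJ)/def2-SVP in the gas phase, in free energy (harmonic, 1 M), above the separated molecules. The same change with the low-mode treatment leaves a barrier of 33.9 kcal/mol at ωB97M-V/def2-TZVP//B3LYP-D3(BJ)/def2-SVP in the gas phase, in free energy (low modes after Grimme, 1 M), above the separated molecules.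

Last, where the step leads. The path ends at a -4.4 kcal/mol reaction energy at ωB97M-V/def2-TZVP//B3LYP-D3(BJ)/def2-SVP in the gas phase, in electronic energy, between the minima at the two ends of the path. The geometry method has a -3.2 kcal/mol reaction energy at B3LYP-D3(BJ)/def2-SVP in the gas phase, in electronic energy, between the minima at the two ends of the path. The separated species show a -4.1 kcal/mol reaction energy at ωB97M-V/def2-TZVP//B3LYP-D3(BJ)/def2-SVP in the gas phase, in electronic energy, between the separate, relaxed molecules of the two sides. The blind forecast of -4.0 kcal/mol for the reaction energy in electronic energy between the separate, relaxed molecules of the two sides at ωB97M-V/def2-TZVP//B3LYP-D3(BJ)/def2-SVP in the gas phase turned out 0.1 kcal/mol too high, which counts as a hit.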